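The step as drawn is `CC[N+:5](=[CH2:3])[O-:8].C[C:2]#[C:1]c1cccnc1>>CC[N:5]1[CH2:3][C:1](c2cccnc2)=[C:2](C)[O:8]1`. Start with what sits around the reacting atoms. In the nitrone, C3 is a bare methylene end and O8 carries the formal negative charge. N5 stands between those two reacting ends, carrying the formal positive charge and an ethyl group. In the alkyne, C2 bears a methyl group and C1 bears a pyridine ring.

As drawn, from left to right, this step is a 1,3-dipolar cycloaddition of a nitrone to an alkyne.

Two bonds form, C3-C1 and O8-C2, and they close a five-membered ring. C3-N5 drops to a single bond, and C1-C2 ends as a double bond that keeps the methyl group and the pyridine ring.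

How hard should that be? The forecaster reasoned that the alkyne had to bend out of line and give up triple-bond energy on the way up. It thought the open nitrone carbon would help. The forecaster judged the internal alkyne only weakly activated by the pyridine ring. For the overall change, the forecaster reasoned that two new single bonds and a surviving alkene bond would repay the bonds given up.

Before any figure, one convention: unless something else is named, barriers are counted from the separated molecules and given in electronic energy, in the gas phase, at ωB97M-V/def2-TZVP//B3LYP-D3(BJ)/def2-SVP. The calculation places the saddle point at a barrier that comes to 13.6 kcal/mol in electronic energy above the separated molecules at ωB97M-V/def2-TZVP//B3LYP-D3(BJ)/def2-SVP in the gas phase. On that height, the blind forecast of 17.0 kcal/mol for the barrier in electronic energy above the separated molecules at ωB97M-V/def2-TZVP//B3LYP-D3(BJ)/def2-SVP in the gas phase lies 3.4 kcal/mol over the calculated value.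

One saddle point can carry several honest figures. Zero-point motion brings a barrier that comes to 14.8 kcal/mol in electronic energy with zero-point energy above the separated molecules at ωB97M-V/def2-TZVP//B3LYP-D3(BJ)/def2-SVP in the gas phase. The enthalpy of activation is the heat content of the saddle point minus the heat content of the separated molecules. That quantity appears as a barrier that comes to 14.2 kcal/mol in enthalpy above the separated molecules at ωB97M-V/def2-TZVP//B3LYP-D3(BJ)/def2-SVP in the gas phase. Free energy opens with a barrier that comes to 28.2 kcal/mol in free energy (harmonic, 1 atm) above the separated molecules at ωB97M-V/def2-TZVP//B3LYP-D3(BJ)/def2-SVP in the gas phase. The treatment of the low modes brings a barrier that comes to 28.6 kcal/mol in free energy (low modes after Grimme, 1 atm) above the separated molecules at ωB97M-V/def2-TZVP//B3LYP-D3(BJ)/def2-SVP in the gas phase. The standard state is the next switch, and it yields a barrier that comes to 26.3 kcal/mol in free energy (harmonic, 1 M) above the separated molecules at ωB97M-V/def2-TZVP//B3LYP-D3(BJ)/def2-SVP in the gas phase. The final combination is a barrier that comes to 26.7 kcal/mol in free energy (low modes after Grimme, 1 M) above the separated molecules at ωB97M-V/def2-TZVP//B3LYP-D3(BJ)/def2-SVP in the gas phase.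

Now keep the structures and change the method. Keeping the structures of the saddle point and of the minima on both sides as B3LYP-D3(BJ)/def2-SVP gave them, the barrier in electronic energy above the separated molecules in the gas phase is 9.1 kcal/mol at B3LYP-D3(BJ)/def2-SVP, 10.7 kcal/mol at M06-2X/6-31G(d), 14.1 kcal/mol at ωB97X-D/6-311+G(d,p), 15.7 kcal/mol at ωB97X-D/def2-TZVP and 13.6 kcal/mol at ωB97M-V/def2-TZVP. Against the geometry's own level, the first comparison is plain: in electronic energy in the gas phase, the change from B3LYP-D3(BJ)/def2-SVP to M06-2X/6-31G(d)//B3LYP-D3(BJ)/def2-SVP raises the barrier, counted from the separated molecules, by 1.6 kcal/mol. The second comparison runs on the same footing: in electronic energy in the gas phase, the change from B3LYP-D3(BJ)/def2-SVP to ωB97X-D/6-311+G(d,p)//B3LYP-D3(BJ)/def2-SVP raises the barrier, counted from the separated molecules, by 5.0 kcal/mol. A third closes the set: in electronic energy in the gas phase, the change from B3LYP-D3(BJ)/def2-SVP to ωB97X-D/def2-TZVP//B3LYP-D3(BJ)/def2-SVP raises the barrier, counted from the separated molecules, by 6.6 kcal/mol.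

The step leads to the ring `CCN1CC(c2cccnc2)=C(C)O1`. The path ends with a reaction energy of -43.8 kcal/mol in electronic energy between the minima at the two ends of the path at ωB97M-V/def2-TZVP//B3LYP-D3(BJ)/def2-SVP in the gas phase. The geometry's own method has a reaction energy of -40.8 kcal/mol in electronic energy between the minima at the two ends of the path at B3LYP-D3(BJ)/def2-SVP in the gas phase. The two sides show a reaction energy of -49.7 kcal/mol in electronic energy between the separate, relaxed molecules of the two sides at ωB97M-V/def2-TZVP//B3LYP-D3(BJ)/def2-SVP in the gas phase. The blind forecast of -36.0 kcal/mol for the reaction energy in electronic energy between the separate, relaxed molecules of the two sides at ωB97M-V/def2-TZVP//B3LYP-D3(BJ)/def2-SVP in the gas phase lies 13.7 kcal/mol over the calculated value.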